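Trace the reaction `C/[N+:9]([O-:8])=[CH:1]/c1cccc(C#N)c1.FC(F)(F)[C:4]#[CH:5]>>C[N:9]1[O:8][C:4](C(F)(F)F)=[CH:5][C@@H:1]1c1cccc(C#N)c1` along its path from the reactant end to the product end, and state how high its barrier is and where its transition state lies.

In the molecule on the left, C1 carries a hydrogen and a benzene ring, and that ring bears a cyano group in the meta position. C1 is double-bonded to N9, which carries a methyl group and a formal positive charge. O8 is bonded to N9 and carries the formal negative charge. In the molecule on the right, C4 and C5 are joined by a triple bond; C4 bears the trifluoromethyl group and C5 bears a hydrogen. As drawn, from left to right, this step is a 1,3-dipolar cycloaddition of a nitrone to an alkyne.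

Two bonds form, and C1-C5 is one new bond, O8-C4 the other. The product as drawn holds a ring of five atoms: N9, O8, C4, C5 and C1. In that ring C1-N9 drops to a single bond, and C4-C5 is drawn as a double bond. C4 still bears the trifluoromethyl group, C1 still bears the substituted benzene ring, and N9 still bears the methyl group.

For the numbers that come next, the level is B3LYP-D3(BJ)/def2-SVP in the gas phase, the energies are given in electronic energy and a barrier is counted from the complex of the two partners, unless something else is named. Bond orders are Wiberg bond orders in the IAO basis and charges are IAO charges.

On the path from the reactant end, the pairs to look at are C1 with C5 and O8 with C4. Once 3% of the stretch of the path in which the bonds change lies behind, the electronic energy at B3LYP-D3(BJ)/def2-SVP in the gas phase has come to 5.9 kcal/mol above the complex of the two partners; C1-C5 measures 2.69 Å (bond order 0.06), O8-C4 measures 2.43 Å (0.07).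

How high is the barrier? The calculation gives a 14.3 kcal/mol barrier at B3LYP-D3(BJ)/def2-SVP in the gas phase, in electronic energy, above the complex of the two partners. Beside it stands a 15.7 kcal/mol barrier at ωB97M-V/def2-TZVP//B3LYP-D3(BJ)/def2-SVP in the gas phase, in electronic energy, above the complex of the two partners.

Where does the transition state lie? The transition state is reached at 43% of the stretch of the path in which the bonds change.

How far have the two forming bonds come there? Early or late is judged here by the bond orders: on average the two forming bonds have come 32% of their way at the transition state (early under 40%, late over 60%), which makes it early; the place on the way, in per cent of the stretch, is a second measure. Along the path the bonds change in one stage.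

The bonds to read next are C1-C5 and O8-C4. Once 50% of the stretch of the path in which the bonds change lies behind, the electronic energy at B3LYP-D3(BJ)/def2-SVP in the gas phase has come to 13.6 kcal/mol above the complex of the two partners; C1-C5 measures 2.13 Å (bond order 0.43), O8-C4 measures 1.96 Å (0.43).

The point at 50% of that stretch is not the path's end: its energy stands 53.7 kcal/mol above the minimum at the product end of the path. Computed for the step is a reaction energy of -40.1 kcal/mol at B3LYP-D3(BJ)/def2-SVP in the gas phase, in electronic energy, between the minima at the two ends of the path.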